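`CCC(=O)/[C:3](=[C:6](\C)[CH-:2][N+:1](C)=[CH2:7])[CH3:10]`

The hydrogen H10 starts on C10, a methyl carbon attached to C3. C3 also carries a propanoyl group and is doubly bonded to C6, which bears a methyl group and C2. C2 holds the formal negative charge and is bonded to N1. N1 holds the formal positive charge, carries a methyl group and is doubly bonded to the methylene carbon C7. The chain from C10 to C7 runs through C3, C6, C2 and N1, six atoms in all, and H10 passes from one end of that chain to the other. The reaction as drawn is `CCC(=O)/[C:3](=[C:6](\C)[CH-:2][N+:1](C)=[CH2:7])[CH3:10]>>CCC(=O)[C:3](/[C:6](C)=[CH:2]\[N:1](C)[CH3:7])=[CH2:10]`. As drawn, from left to right, this step is a [1,6] shift of hydrogen from a methyl group, cis to the dipole on the far carbon of the vinyl group, to the methylene end of a vinyl azomethine ylide, giving an N-methyl-1-aminodiene. H10-C7 forms and H10-C10 breaks. C10-C3 gains double-bond character, as does C6-C2, while C3-C6 drops to a single bond and N1-C7 drops to a single bond. On the product side, N1 and C2 carry no formal charge, and N1 bears two methyl groups.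

How high is the saddle point that connects these two structures? Is that height one number, or does it move with the level of theory? What becomes of it in a solvent continuum? And what energy separates the two ends of the path?

Unless something else is named, barriers are counted from the minimum at the reactant end of the path and given in electronic energy, in the gas phase, at ωB97M-V/def2-TZVP//B3LYP-D3(BJ)/def2-SVP. The transfer of H10 from C10 to C7 has a 6.5 kcal/mol barrier at ωB97M-V/def2-TZVP//B3LYP-D3(BJ)/def2-SVP in the gas phase, in electronic energy, above the minimum at the reactant end of the path. That figure belongs to one level; the saddle point and the two minima stay fixed while the energy is evaluated anew at the others. Side by side, the barrier in electronic energy above the minimum at the reactant end of the path in the gas phase, always with the saddle point and the minima on both sides as optimised at B3LYP-D3(BJ)/def2-SVP, comes to 4.0 kcal/mol at B3LYP-D3(BJ)/def2-SVP, 6.5 kcal/mol at M06-2X/def2-TZVP, 2.3 kcal/mol at PBE0-D3(BJ)/def2-SVP, 4.1 kcal/mol at PBE0-D3(BJ)/def2-TZVP and 6.5 kcal/mol at ωB97M-V/def2-TZVP. Each of these can also be set against the level of the geometry itself. In the first comparison, going from B3LYP-D3(BJ)/def2-SVP to M06-2X/def2-TZVP//B3LYP-D3(BJ)/def2-SVP, in electronic energy in the gas phase, raises the barrier, counted from the minimum at the reactant end of the path, by 2.5 kcal/mol. In the second, going from B3LYP-D3(BJ)/def2-SVP to PBE0-D3(BJ)/def2-SVP//B3LYP-D3(BJ)/def2-SVP, in electronic energy in the gas phase, lowers the barrier, counted from the minimum at the reactant end of the path, by 1.7 kcal/mol. In the third, going from B3LYP-D3(BJ)/def2-SVP to PBE0-D3(BJ)/def2-TZVP//B3LYP-D3(BJ)/def2-SVP, in electronic energy in the gas phase, moves the barrier, counted from the minimum at the reactant end of the path, by 0.1 kcal/mol: the two values count as about the same.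

Last comes the medium, with two continuum models applied to each of two solvents. For the first solvent, the barrier, counted from the minimum at the reactant end of the path, moves by 0.9 kcal/mol on the way from the gas phase into a conductor-like polarizable continuum model of acetonitrile, at B3LYP-D3(BJ)/def2-SVP, in electronic energy: the two values count as about the same. The second model of that solvent comes next: the barrier, counted from the minimum at the reactant end of the path, moves by 0.8 kcal/mol on the way from the gas phase into the SMD (solvation model based on density) continuum model of acetonitrile, at B3LYP-D3(BJ)/def2-SVP, in electronic energy: the two values count as about the same. Turning to the other solvent, the barrier, counted from the minimum at the reactant end of the path, moves by 0.5 kcal/mol on the way from the gas phase into a conductor-like polarizable continuum model of toluene, at B3LYP-D3(BJ)/def2-SVP, in electronic energy: the two values count as about the same. Its second model completes the set: the barrier, counted from the minimum at the reactant end of the path, moves by 0.3 kcal/mol on the way from the gas phase into the SMD (solvation model based on density) continuum model of toluene, at B3LYP-D3(BJ)/def2-SVP, in electronic energy: the two values count as about the same.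

The step leads to the neutral aminodiene. The calculation reaches a reaction energy of -17.6 kcal/mol at B3LYP-D3(BJ)/def2-SVP in the gas phase, in electronic energy, between the minima at the two ends of the path. The step also has a reaction energy of -22.6 kcal/mol at ωB97M-V/def2-TZVP//B3LYP-D3(BJ)/def2-SVP in the gas phase, in electronic energy, between the minima at the two ends of the path.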